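`Cc1ccc(/[CH:4]=[S+:3]/[O-:2])cc1.C[C:6]#[C:5]Br`

Five atoms make up the ring in which the bonds change: C4, S3 and O2 come from one reactant, C5 and C6 from the other. The sulfur-bearing reactant is `Cc1ccc(/[CH:4]=[S+:3]/[O-:2])cc1`. Its C4 carries one hydrogen and a para-tolyl group, and C4 is drawn doubly bonded to S3. S3 carries O2; S3 is drawn with a positive formal charge and O2 with a negative one. Across that double bond the para-tolyl group stands trans to O2, and the hydrogen on C4 stands cis to it. The other reactant is `C[C:6]#[C:5]Br`, a chain of three carbons with a triple bond between C5 and C6. C5 carries a bromine atom, and C6 carries a methyl group.

The whole change is drawn as `Cc1ccc(/[CH:4]=[S+:3]/[O-:2])cc1.C[C:6]#[C:5]Br>>Cc1ccc([C@@H:4]2[S:3][O:2][C:6](C)=[C:5]2Br)cc1`. The two molecules join at both ends of the three-atom unit of C4, S3 and O2. The new bond C4-C5 forms between the hydrogen-bearing carbon and the bromine-bearing carbon, and the new bond O2-C6 forms between the oxygen and the methyl-bearing carbon. C4-S3 drops to a single bond, and C5-C6, a triple bond in the reactant, is a double bond in the product. No bond of the para-tolyl ring changes.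

The product, `C[C:6]1=[C:5](Br)[C@H:4](c2ccc(C)cc2)[S:3][O:2]1`, is a neutral five-membered ring of one sulfur, one oxygen and three carbons. Going round it, C4 is bonded to S3, S3 to O2, O2 to C6, C6 to C5 and C5 back to C4. The para-tolyl group and the hydrogen stay on C4, which is now a saturated ring carbon and a stereocentre, drawn in one configuration. The bromine stays on C5 and the methyl group on C6, at the two ends of the ring's carbon-carbon double bond. S3 carries nothing beyond its two ring neighbours.

39 reactions that we have computed ourselves make up a card of this reaction's class: each, as drawn, a 1,3-dipolar cycloaddition of a sulfine (a thiocarbonyl oxide) to an alkyne, each with a path that joins its two ends; all of them pair a thiocarbonyl S-oxide with an internal alkyne, and vary in the group trans to the oxygen on the thiocarbonyl S-oxide's hydrogen-bearing carbon and in the group on the triple bond across from the methyl group; the card was counted without this reaction, of which the same holds. The level is ωB97M-V/def2-TZVP//B3LYP-D3(BJ)/def2-SVP in the gas phase, the energies are electronic, and a barrier counts from the separated molecules. The card's median barrier, 21.2 kcal/mol, serves as the estimate for this reaction; eight of ten of the card's barriers lie between 17.9 kcal/mol and 24.1 kcal/mol. As an estimate for a member left out, the median of the others has a mean absolute error of 2.0 kcal/mol; for 49% of the members it lies within two kcal/mol. This reaction's barrier from the calculation itself is 18.0 kcal/mol. Against the card's middle eight tenths this barrier lies at the span's lower edge. The estimate came out 3.2 kcal/mol too high, a miss larger than the card's mean error of 2.0 kcal/mol. At the saddle point, for C4-C5 the card's middle eight tenths run from 2.16 Å to 2.31 Å; the median of all, 2.28 Å, is the estimate; the calculated length, 2.27 Å, lies 0.01 Å from it; for O2-C6 the card's middle eight tenths run from 2.09 Å to 2.28 Å; the median of all, 2.20 Å, is the estimate; the calculated length, 2.18 Å, lies 0.02 Å from it. Which of the two forming bonds is the longer, the estimate has right: C4-C5. Judged by how far the bond changes have come, the transition state is early.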